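What is attached to the atoms that will react? The reaction as drawn is `CC[N:6]([CH:4]=[O:3])[Si:5](C)(C)C>>CC/[N:6]=[CH:4]/[O:3][Si:5](C)(C)C`. On the left, N6 carries an ethyl group, the trimethylsilyl group through Si5, and the formyl carbon C4. C4 bears one hydrogen and a double bond to O3. On the right, Si5 sits on O3 and N6 is doubly bonded to C4, with the ethyl group still on N6. The Si5-O3 bond forms and the Si5-N6 bond breaks, while N6-C4 rises to a double bond and C4-O3 drops to a single bond.

The step drawn here, read from left to right, is a 1,3-shift of a silyl group from nitrogen to oxygen.

What would such a shift cost? The forecaster pictured silicon bridging nitrogen and oxygen at the saddle point. It reasoned that silicon should tolerate that arrangement reasonably well. The loss of amide delocalization was thought to cost something all the same. The ethyl group was thought to make the nitrogen a slightly poorer partner for silicon. The forecaster concluded that the saddle point should be comfortably accessible.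

And where would the step end? The forecaster argued that the silicon-oxygen bond should be considerably stronger than the silicon-nitrogen bond. It expected the lost amide delocalization and the weaker carbon-nitrogen double bond to count against the product. It concluded that the gain at silicon should win slightly and that the product should lie below the amide.

Before any height can mean anything, its terms have to be fixed. Barriers are counted from the reactant at its lowest located minimum; unless something else is named they are given in electronic energy, in the gas phase, at ωB97M-V/def2-TZVP//B3LYP-D3(BJ)/def2-SVP.

How high is the saddle point on those terms? The calculation arrives at a barrier in electronic energy above the reactant at its lowest located minimum at ωB97M-V/def2-TZVP//B3LYP-D3(BJ)/def2-SVP in the gas phase that comes to 19.2 kcal/mol. The blind forecast of 23.0 kcal/mol for the barrier in electronic energy above the reactant at its lowest located minimum at ωB97M-V/def2-TZVP//B3LYP-D3(BJ)/def2-SVP in the gas phase was 3.8 kcal/mol too high.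

How far does that figure depend on the method, with the structures left alone? Keeping the structures of the saddle point and of the minima on both sides as B3LYP-D3(BJ)/def2-SVP gave them, the barrier in electronic energy above the reactant at its lowest located minimum in the gas phase is 21.8 kcal/mol at B3LYP-D3(BJ)/def2-SVP, 19.5 kcal/mol at B3LYP/6-31G(d), 23.0 kcal/mol at ωB97X-D/6-311+G(d,p), 22.1 kcal/mol at ωB97X-D/def2-SVP and 19.2 kcal/mol at ωB97M-V/def2-TZVP.

What does each comparison come to, one at a time? Take one that moves the barrier down. Set against B3LYP-D3(BJ)/def2-SVP, B3LYP/6-31G(d)//B3LYP-D3(BJ)/def2-SVP lowers the barrier, counted from the reactant at its lowest located minimum, by 2.3 kcal/mol, both in electronic energy in the gas phase. Now take one that moves it up. Set against B3LYP-D3(BJ)/def2-SVP, ωB97X-D/6-311+G(d,p)//B3LYP-D3(BJ)/def2-SVP raises the barrier, counted from the reactant at its lowest located minimum, by 1.2 kcal/mol, both in electronic energy in the gas phase. And the third comparison? Set against B3LYP-D3(BJ)/def2-SVP, ωB97X-D/def2-SVP//B3LYP-D3(BJ)/def2-SVP moves the barrier, counted from the reactant at its lowest located minimum, by 0.3 kcal/mol, which counts as about the same, both in electronic energy in the gas phase.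

Does a surrounding continuum change the count? Acetonitrile comes first. Going from the gas phase to a conductor-like polarizable continuum model of acetonitrile at B3LYP-D3(BJ)/def2-SVP, in electronic energy, raises the barrier, counted from the reactant at its lowest located minimum, by 1.4 kcal/mol. A second model of the same solvent needs checking too. Going from the gas phase to the SMD (solvation model based on density) continuum model of acetonitrile at B3LYP-D3(BJ)/def2-SVP, in electronic energy, moves the barrier, counted from the reactant at its lowest located minimum, by 0.7 kcal/mol, which counts as about the same. Then toluene. Going from the gas phase to a conductor-like polarizable continuum model of toluene at B3LYP-D3(BJ)/def2-SVP, in electronic energy, moves the barrier, counted from the reactant at its lowest located minimum, by 0.7 kcal/mol, which counts as about the same. One more check remains for it. Going from the gas phase to the SMD (solvation model based on density) continuum model of toluene at B3LYP-D3(BJ)/def2-SVP, in electronic energy, moves the barrier, counted from the reactant at its lowest located minimum, by 0.2 kcal/mol, which counts as about the same.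

What remains is where the step leads. The blind forecast of -3.0 kcal/mol for the reaction energy in electronic energy between the separate, relaxed molecules of the two sides at ωB97M-V/def2-TZVP//B3LYP-D3(BJ)/def2-SVP in the gas phase was 4.9 kcal/mol too low. The step shows a reaction energy in electronic energy between the minima at the two ends of the path at B3LYP-D3(BJ)/def2-SVP in the gas phase that comes to 4.3 kcal/mol. It also shows a reaction energy in electronic energy between the separate, relaxed molecules of the two sides at ωB97M-V/def2-TZVP//B3LYP-D3(BJ)/def2-SVP in the gas phase that comes to 1.9 kcal/mol. The path ends with a reaction energy in electronic energy between the minima at the two ends of the path at ωB97M-V/def2-TZVP//B3LYP-D3(BJ)/def2-SVP in the gas phase that comes to 1.9 kcal/mol.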